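`CC(=O)OCc1cn[c:3]([O:9]/[CH:8]=[N:7]/C)nc1`

C3-N7 and C3-O9 are the bonds to look at in this drawing: `CC(=O)OCc1cn[c:3]([O:9]/[CH:8]=[N:7]/C)nc1>>CC(=O)OCc1cn[c:3]([N:7](C)[CH:8]=[O:9])nc1`. C3-N7 forms and C3-O9 breaks. The molecule on the left carries a six-membered ring with two nitrogens. C3 is bonded to both of them, and on the left it also carries O9, which leads on to C8 and then to N7, the nitrogen with the methyl group. On the right the same chain of atoms is attached to the ring through N7, and O9 has become the oxygen of a formyl group on N7. So O9, C8 and N7 are still joined in a row, and the end that is tied to the ring has swapped. O9-C8 rises to a double bond, and C8-N7 drops to a single bond. The ester side chain across the ring is drawn alike on both sides of the arrow.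

The step drawn here, read from left to right, is a Chapman rearrangement.

A chemist planning this step wants two figures from a calculation: the height of the barrier and the reaction energy. The saddle point and the minima on both sides were optimised at B3LYP-D3(BJ)/def2-SVP, and each other level named below is a single point on those geometries. How high is the barrier at each level? What reaction energy does each level give? How far does each barrier lie from the figure at the geometry's own level?

Unless the sentence names something else, read every energy as electronic energy at B3LYP-D3(BJ)/def2-SVP in the gas phase and every barrier as measured from the reactant at its lowest located minimum. The calculation starts from a barrier that comes to 33.4 kcal/mol in electronic energy above the reactant at its lowest located minimum at B3LYP-D3(BJ)/def2-SVP in the gas phase. Next comes a barrier that comes to 34.1 kcal/mol in electronic energy above the reactant at its lowest located minimum at B3LYP-D3(BJ)/def2-TZVP//B3LYP-D3(BJ)/def2-SVP in the gas phase. A further single point yields a barrier that comes to 34.6 kcal/mol in electronic energy above the reactant at its lowest located minimum at B3LYP/6-31G(d)//B3LYP-D3(BJ)/def2-SVP in the gas phase. After that stands a barrier that comes to 31.2 kcal/mol in electronic energy above the reactant at its lowest located minimum at PBE0-D3(BJ)/def2-SVP//B3LYP-D3(BJ)/def2-SVP in the gas phase. The round closes with a barrier that comes to 36.5 kcal/mol in electronic energy above the reactant at its lowest located minimum at M06-2X/6-311+G(d,p)//B3LYP-D3(BJ)/def2-SVP in the gas phase.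

Now the reaction energies, taken in the same order. The geometry's own level gives a -28.4 kcal/mol reaction energy in electronic energy between the reactant and the product, each at its lowest located minimum at B3LYP-D3(BJ)/def2-SVP in the gas phase. Next comes a -25.6 kcal/mol reaction energy in electronic energy between the reactant and the product, each at its lowest located minimum at B3LYP-D3(BJ)/def2-TZVP//B3LYP-D3(BJ)/def2-SVP in the gas phase. The following single point yields a -24.9 kcal/mol reaction energy in electronic energy between the reactant and the product, each at its lowest located minimum at B3LYP/6-31G(d)//B3LYP-D3(BJ)/def2-SVP in the gas phase. After that stands a -29.7 kcal/mol reaction energy in electronic energy between the reactant and the product, each at its lowest located minimum at PBE0-D3(BJ)/def2-SVP//B3LYP-D3(BJ)/def2-SVP in the gas phase. The round closes with a -25.4 kcal/mol reaction energy in electronic energy between the reactant and the product, each at its lowest located minimum at M06-2X/6-311+G(d,p)//B3LYP-D3(BJ)/def2-SVP in the gas phase.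

Anyone reading a barrier in a paper needs its level beside it, so the barriers for this saddle point now go one by one against the geometry's own level. To begin, set against B3LYP-D3(BJ)/def2-SVP, B3LYP-D3(BJ)/def2-TZVP//B3LYP-D3(BJ)/def2-SVP moves the barrier, counted from the reactant at its lowest located minimum, by 0.7 kcal/mol: the two values count as about the same; both barriers are in electronic energy in the gas phase. Next, set against B3LYP-D3(BJ)/def2-SVP, B3LYP/6-31G(d)//B3LYP-D3(BJ)/def2-SVP raises the barrier, counted from the reactant at its lowest located minimum, by 1.2 kcal/mol; both barriers are in electronic energy in the gas phase. Then, set against B3LYP-D3(BJ)/def2-SVP, PBE0-D3(BJ)/def2-SVP//B3LYP-D3(BJ)/def2-SVP lowers the barrier, counted from the reactant at its lowest located minimum, by 2.2 kcal/mol; both barriers are in electronic energy in the gas phase. And to close the round, set against B3LYP-D3(BJ)/def2-SVP, M06-2X/6-311+G(d,p)//B3LYP-D3(BJ)/def2-SVP raises the barrier, counted from the reactant at its lowest located minimum, by 3.1 kcal/mol; both barriers are in electronic energy in the gas phase.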